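`Fc1ccccc1-c1ccc[n:3][c:8]1[N:5]=[N+:7]=[N-:2]`

In the reactant, C8 of a pyridine ring carries an azide group through N5. C8 has two ring neighbours: the ring nitrogen N3 on one side and, on the other, the carbon that bears a fluorophenyl group, with its fluorine on the carbon next to the link between the two rings. Along the azide chain, N5 is joined to the central nitrogen N7, which carries the formal positive charge, and N7 is joined to the terminal nitrogen N2, which carries the formal negative charge. The reaction as drawn is `Fc1ccccc1-c1ccc[n:3][c:8]1[N:5]=[N+:7]=[N-:2]>>Fc1ccccc1-c1ccc[n:3]2[n:2][n:7][n:5][c:8]12`. The step drawn here, read from left to right, is an azide-tetrazole ring closure. On the right-hand side, N3-N2 is the new bond, and a ring closes through N3, N2, N7, N5 and C8. This new ring shares N3 and C8 with the pyridine ring, and the fluorophenyl group stays on its carbon.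

What such a step costs in a calculation is always a number at some level. The level is B3LYP-D3(BJ)/def2-SVP in the gas phase and the energies are given in electronic energy, unless something else is named; a barrier is counted from the reactant at its lowest located minimum. The saddle point and the minima on both sides were optimised at B3LYP-D3(BJ)/def2-SVP, and each other level named below is a single point on those geometries. Several questions stand open. What does the dispersion term do to the barrier? How far does the barrier differ at the remaining level? How high is the barrier at each level?

Take the dispersion term to begin with: at B3LYP-D3(BJ)/def2-SVP, in electronic energy, the D3(BJ) dispersion term moves the barrier, counted from the reactant at its lowest located minimum, by 0.6 kcal/mol, which counts as about the same. For the remaining level, in electronic energy in the gas phase, the change from B3LYP-D3(BJ)/def2-SVP to ωB97X-D/def2-SVP//B3LYP-D3(BJ)/def2-SVP raises the barrier, counted from the reactant at its lowest located minimum, by 1.7 kcal/mol.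

Now the barriers themselves. The geometry's own level places the saddle point at a barrier in electronic energy above the reactant at its lowest located minimum at B3LYP-D3(BJ)/def2-SVP in the gas phase that comes to 19.4 kcal/mol. The first single point on this saddle point carries a barrier in electronic energy above the reactant at its lowest located minimum at B3LYP/def2-SVP//B3LYP-D3(BJ)/def2-SVP in the gas phase that comes to 20.0 kcal/mol. The second single point comes out with a barrier in electronic energy above the reactant at its lowest located minimum at ωB97X-D/def2-SVP//B3LYP-D3(BJ)/def2-SVP in the gas phase that comes to 21.1 kcal/mol.

What remains is the balance between the azide and the closed ring. The geometry's own level assigns the step a -1.3 kcal/mol reaction energy in electronic energy between the separate, relaxed molecules of the two sides at B3LYP-D3(BJ)/def2-SVP in the gas phase. The same pair of minima carries a -0.8 kcal/mol reaction energy in electronic energy between the separate, relaxed molecules of the two sides at B3LYP/def2-SVP//B3LYP-D3(BJ)/def2-SVP in the gas phase. The second single point on these minima yields a -4.8 kcal/mol reaction energy in electronic energy between the separate, relaxed molecules of the two sides at ωB97X-D/def2-SVP//B3LYP-D3(BJ)/def2-SVP in the gas phase.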